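The forecaster pictured a double hydrogen transfer between two closed-shell molecules on seeing the structures. It reasoned that one hydrogen would go as a proton to the carbonyl oxygen, and that the other would go as a hydride-like hydrogen to the carbonyl carbon. To the forecaster the step should cost energy overall. It argued that a double bond inside a three-membered ring would be expensive, and that the amide would give up its stabilisation on becoming tetrahedral. The forecaster judged that the amino group would make the carbonyl carbon a poor acceptor for a hydride, and that the oxygen would be a weak base. From that thermodynamic handicap the forecaster inferred a transition state that should look like the products. The proton was expected to sit close to the oxygen and away from the nitrogen. With nothing to catalyse the transfer, the barrier was expected to be high.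

Now the bookkeeping for my own later use. The whole step is `C[C:8](N)=[O:4].CC1(C)[NH:9][CH2:1]1>>CC1(C)[N:9]=[CH:1]1.C[CH:8](N)[OH:4]`. For the names, partner A is `CC1(C)[CH2:1][NH:9]1`, which bears C1, H9, H1 and N9, and partner B is `C[C:8](N)=[O:4]`, which bears O4 and C8. Read off the drawing: N9-H9 breaks and C1-H1 breaks on the three-membered ring, while H9-O4 forms and H1-C8 forms on the amide. The ring ends with a double bond between C1 and N9, the double bond between C8 and O4 drops to a single bond, and the amide ends as `CC(N)O`. At the saddle point the reacting atoms form a ring of six atoms.

Geometry comes next, starting with the proton. In the optimised structure I find H9-O4 measuring 1.09 Å at the transition state, against H9-O4 measuring 0.98 Å at the product end of the path. On that distance, the blind forecast of 1.12 Å for H9-O4 at the transition state was 0.03 Å too long, which counts as a hit. The bond that lets the proton go starts as N9-H9 measuring 1.02 Å at the reactant end of the path and reaches N9-H9 measuring 1.43 Å at the transition state. The forecast of 1.40 Å for N9-H9 was 0.03 Å too short, which counts as a hit. For the other hydrogen the saddle point has C1-H1 measuring 1.40 Å and H1-C8 measuring 1.32 Å.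

How far along is each bond? A convention to note here: bond orders are Wiberg bond orders in the IAO basis, at B3LYP-D3(BJ)/def2-SVP. For the proton pair, H9-O4 has made 71% of its change in bond order at the transition state, and N9-H9 has made 71% of its change in bond order. For the pair around H1, C1-H1 has made 57% of its change in bond order, and H1-C8 has made 55% of its change in bond order. As an overall figure, on average the four forming and breaking bonds stand at 64% of their change in bond order. Where the saddle point lies on the path: the blind forecast that the transition state would be late holds: the saddle point is late.

Energies close the notes. The convention: barriers are counted from the separated molecules; unless something else is named they are given in electronic energy, in the gas phase, at ωB97M-V/def2-TZVP//B3LYP-D3(BJ)/def2-SVP. The balance of the step comes out as a reaction energy of 37.6 kcal/mol in electronic energy between the separate, relaxed molecules of the two sides at ωB97M-V/def2-TZVP//B3LYP-D3(BJ)/def2-SVP in the gas phase. At the geometry level the calculation has a 52.7 kcal/mol barrier in electronic energy above the separated molecules at B3LYP-D3(BJ)/def2-SVP in the gas phase. Splitting that number up, the 77.9 kcal/mol of electronic energy to distort partner A, the 28.9 kcal/mol of electronic energy to distort partner B and the electronic interaction energy of -54.1 kcal/mol between them add up to the barrier of 52.7 kcal/mol in electronic energy above the separated molecules at B3LYP-D3(BJ)/def2-SVP in the gas phase. The refined single point yields a 61.7 kcal/mol barrier in electronic energy above the separated molecules at ωB97M-V/def2-TZVP//B3LYP-D3(BJ)/def2-SVP in the gas phase. As to the height of the climb, the blind forecast of 48.0 kcal/mol for the barrier in electronic energy above the separated molecules at ωB97M-V/def2-TZVP//B3LYP-D3(BJ)/def2-SVP in the gas phase was 13.7 kcal/mol too low.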